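What path does the step `FC(F)[CH2:6][OH:3].C1C[C:8](=[O:2])CCO1>>FC(F)[CH:6]=[O:3].C1C[CH:8]([OH:2])CCO1` take, and how high is its barrier?

In the first molecule, C6 bears O3 and H6, H3 sits on O3, and the carbon next to C6 bears two fluorines. The second molecule is a six-membered ring with one ring oxygen. C8 bears O2 as a carbonyl oxygen, and two ring carbons separate C8 from the ring oxygen on either side. Neither C8 nor O2 carries a hydrogen on the left of the arrow. H6 must pass from C6 to C8, and H3 must pass from O3 to O2. H6-C8 and H3-O2 form; H6-C6 and O3-H3 break. C6-O3 rises to a double bond and C8-O2 drops to a single bond.

The step drawn here, read from left to right, is an uncatalysed transfer of two hydrogens from an alcohol to a carbonyl group.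

The forecaster reasoned that the two fluorines would make C6 a poor hydride donor. It thought that they would also destabilize the aldehyde that forms. The forecaster reasoned that a cyclic neutral transition state and such a weak donor would fix the height of the barrier. The forecaster judged that the transition state would be late because the product side should be higher in energy and hydride arrival at C8 should be the critical event. The forecaster argued that H3 should move easily. It reasoned that pulling H3 toward O2 would build alkoxide character on O3 and would make C6 willing to release hydride. The hydride transfer should be the bottleneck. The forecaster concluded that O3-H3 would change before H6-C8. The forecaster pictured a path in two stages, with proton motion first and hydride motion second.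

The calculation follows the step from the reactant end toward the product end. Unless something else is named, an energy here is an electronic energy at B3LYP-D3(BJ)/def2-SVP in the gas phase and a barrier is counted from the complex of the two partners. Bond orders are Wiberg bond orders in the IAO basis. As for H6 and H3, the point at 26% of the stretch of the path in which the bonds change has an electronic energy at B3LYP-D3(BJ)/def2-SVP in the gas phase of 30.3 kcal/mol above the complex of the two partners, with 1.51 Å for H6-C8 (bond order 0.24), 1.31 Å for H3-O2 (0.30), 1.19 Å for H6-C6 (0.69), 1.08 Å for O3-H3 (0.57).

Where does the transition state lie? The transition state lies at 33% of the stretch of the path in which the bonds change. The blind forecast that the transition state would be late does not hold: judged by how far the bond changes have come at the transition state, 51% on average (under 40% early, over 60% late), the transition state is central; the per cent of the stretch says where it lies on the way, which is another measure.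

For the transition state, the calculation gives a barrier of 41.3 kcal/mol in electronic energy above the complex of the two partners at ωB97M-V/def2-TZVP//B3LYP-D3(BJ)/def2-SVP in the gas phase. Next comes a barrier of 35.6 kcal/mol in electronic energy above the complex of the two partners at B3LYP-D3(BJ)/def2-SVP in the gas phase. The blind forecast of 42.0 kcal/mol for the barrier in electronic energy above the complex of the two partners at B3LYP-D3(BJ)/def2-SVP in the gas phase turned out 6.4 kcal/mol too high.

Do the four drawn bonds change together or one after the other? Along the path H3-O2 and H6-C8 change together, and along the path O3-H3 and H6-C6 change together. Turning to the sequence, the blind forecast that O3-H3 would change before H6-C8 along the path stays open: the calculation does not settle it. The forecast that the path would run in two stages does not hold: the path has a single stage.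

Then, for H6 and H3 again, the point at 50% of the stretch of the path in which the bonds change has an electronic energy at B3LYP-D3(BJ)/def2-SVP in the gas phase of 28.6 kcal/mol above the complex of the two partners, with 1.14 Å for H6-C8 (bond order 0.76), 0.99 Å for H3-O2 (0.72), 1.60 Å for H6-C6 (0.16), 1.54 Å for O3-H3 (0.14).

The path goes on beyond the point at 50% of that stretch: the energy there is still 11.9 kcal/mol above the minimum at the product end of the path. The step has a 16.7 kcal/mol reaction energy in electronic energy between the minima at the two ends of the path at B3LYP-D3(BJ)/def2-SVP in the gas phase.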